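On the board we have the reactant side as drawn: a carbon that carries two methyl groups and a hydroxyl group, joined to a nitrogen-nitrogen double bond whose far nitrogen is protonated and cationic, and beyond it a carbanionic carbon with a hydroxyl group of its own.

`C[C:8](C)(/[N:6]=[NH+:3]\[CH-:5]O)[OH:2]>>C[C:8](C)=[N:6][NH:3][CH:5](O)[OH:2]`

In this step the hydroxyl oxygen changes its carbon: C8-O2 breaks and C5-O2 forms, while in the drawing N3-N6 drops to a single bond and C8-N6 rises to a double bond.

Bond by bond, the Wiberg order (IAO basis, at B3LYP-D3(BJ)/def2-SVP) at the reactant end of the path, then at the transition state, then at the product end: C5-O2 0.02, 0.29, 0.96; C8-O2 0.90, 0.43, 0.00; C5-N3 1.46, 1.36, 0.97; C8-N6 1.03, 1.44, 1.81.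

Both of these bonds end at the migrating hydroxyl oxygen, and in the calculation at the transition state C8-O2, which breaks, has gone through 53% of its change in bond order, the most among the bonds that form or break, and C5-O2, which forms, through 28%, the least.

Atom by atom, the IAO charge, at B3LYP-D3(BJ)/def2-SVP, in e at the reactant end of the path, the transition state, the product end: C5 0.04, 0.26, 0.37; O2 -0.57, -0.68, -0.54; C8 0.32, 0.28, 0.14; N6 -0.42, -0.38, -0.20; N3 -0.01, -0.17, -0.29.

O2 is the oxygen of the hydroxyl group that sits on the dimethyl-bearing carbon in the reactant and on the carbon with two hydroxyl groups in the product; we read that O2 is more negative at the transition state than at either end of the path: by 0.11 e than at the reactant end, by 0.14 e than at the product end.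

N3 is the nitrogen that keeps its hydrogen throughout, drawn cationic on the left and neutral on the right, and the largest shift toward negative charge among the labelled atoms on the way to the transition state is N3's: 0.16 e.

Its neighbour C5 is the carbon drawn with the negative formal charge, bonded to its own hydroxyl group, and among the labelled atoms C5 has become more positive by 0.22 e on the way to the transition state, more than any other.

The Wiberg orders of an atom's own changing bonds, summed at the reactant end of the path, then at the transition state, then at the product end: O2 (C5-O2 and C8-O2): 0.92, 0.72, 0.96, with its lowest value at the transition state; C5 (C5-O2 and C5-N3): 1.48, 1.65, 1.93, with a value at the transition state that is neither its lowest nor its highest by as much as 0.10.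

Where a labelled atom with two or more changing bonds is more negative at the transition state than at either end of the path, the sum of these bonds' orders is lowest at the transition state, by 0.10 or more against both ends, in 95 of every 100 such atoms in the steps computed for this set as this one was, neither lowest nor highest by that much in 5, and highest in 0; O2 belongs to the 95 with the lowest sum at the transition state.

For the passage of the hydroxyl group from C8 to C5 the computed path shows a barrier in electronic energy above the minimum at the reactant end of the path at ωB97M-V/def2-TZVP//B3LYP-D3(BJ)/def2-SVP in the gas phase that comes to 32.5 kcal/mol.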